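What sits on the reacting atoms? The step as drawn is `C[C:6]1=[CH:3][C@@H:2](Cc2ccccc2)[O:7]1>>C[C:6](/[CH:3]=[CH:2]/Cc1ccccc1)=[O:7]`. The left-hand structure holds a four-membered ring with one oxygen and one double bond in it. C6 carries the methyl group, C3 carries one hydrogen, and C2 carries a hydrogen and the benzyl group. O7 joins C6 and C2.

What has to change? O7-C2 breaks. C6-C3 drops to a single bond. O7-C6 rises to a double bond, and C3-C2 rises to a double bond. The right-hand structure is an open chain, with the methyl group and O7 on C6 and the benzyl group on C2. The step drawn here, read from left to right, is a four-electron ring opening of a 2H-oxete.

A drawing leaves three things open. How high is the saddle point between these structures? How far apart do the two sides lie? And how far does each figure depend on the level at which it was taken?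

The source of any figure has to be pinned down too. The saddle point and the minima on both sides were optimised at B3LYP-D3(BJ)/def2-SVP in gas phase, and each other level here is a single point on those geometries. One convention needs fixing as well: barriers are counted from the reactant at its lowest located minimum; unless something else is named they are given in electronic energy, in the gas phase, at B3LYP-D3(BJ)/def2-SVP.

What does the geometry's own level give? The calculation finds a barrier in electronic energy above the reactant at its lowest located minimum at B3LYP-D3(BJ)/def2-SVP in the gas phase that comes to 25.1 kcal/mol. The two sides of the step are separated by a reaction energy in electronic energy between the separate, relaxed molecules of the two sides at B3LYP-D3(BJ)/def2-SVP in the gas phase that comes to -26.6 kcal/mol.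

Is such a figure tied to its level? The next test is a single point. The single point on the saddle point yields a barrier in electronic energy above the reactant at its lowest located minimum at B3LYP/def2-SVP//B3LYP-D3(BJ)/def2-SVP in the gas phase that comes to 25.6 kcal/mol. For the two sides, the computed figure is a reaction energy in electronic energy between the separate, relaxed molecules of the two sides at B3LYP/def2-SVP//B3LYP-D3(BJ)/def2-SVP in the gas phase that comes to -25.8 kcal/mol. How large is the shift? In electronic energy in the gas phase, the change from B3LYP-D3(BJ)/def2-SVP to B3LYP/def2-SVP//B3LYP-D3(BJ)/def2-SVP moves the barrier, counted from the reactant at its lowest located minimum, by 0.6 kcal/mol, which counts as about the same.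

One more single point remains. On the same saddle point, the calculation returns a barrier in electronic energy above the reactant at its lowest located minimum at M06-2X/6-31G(d)//B3LYP-D3(BJ)/def2-SVP in the gas phase that comes to 31.8 kcal/mol. The two sides stand apart by a reaction energy in electronic energy between the separate, relaxed molecules of the two sides at M06-2X/6-31G(d)//B3LYP-D3(BJ)/def2-SVP in the gas phase that comes to -22.7 kcal/mol. What is the shift this time? In electronic energy in the gas phase, the change from B3LYP-D3(BJ)/def2-SVP to M06-2X/6-31G(d)//B3LYP-D3(BJ)/def2-SVP raises the barrier, counted from the reactant at its lowest located minimum, by 6.8 kcal/mol.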